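`[H]/[N:6]=[C:1](O)\[C:5](O)=[CH:8]\O`

The bonds that change in this closure lie in a ring of four atoms: N6, C1, C5 and C8. In the open reactant `[H]/[N:6]=[C:1](O)\[C:5](O)=[CH:8]\O` three of the four links are already present. N6 is doubly bonded to C1, C1 is singly bonded to C5, and C5 is doubly bonded to C8. Each of the three carbons carries a hydroxyl group, N6 carries a hydrogen, and C8 carries a hydrogen as well. The fourth link is missing in the reactant, and it is the one that makes the ring in the product `O[C@@H:8]1[NH:6][C:1](O)=[C:5]1O`.

Read off the drawn structures, the changes are these. C8-N6 forms. C5-C8 drops to a single bond. C1-C5 rises to a double bond. C1-N6 drops to a single bond. The two double bonds of the chain are thus exchanged for one double bond inside the ring and one new single bond, and C8 becomes a carbon with four different neighbours.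

Several things remain open once the structures have been read. How high is the barrier to closing so small a ring? Where along the path does the transition state lie? Do the four bonds change in one sweep or in separate phases? What the structures cannot tell, the calculation must supply, and some conventions come beforehand: bond orders are Wiberg bond orders in the IAO basis. For the energies, the level is B3LYP-D3(BJ)/def2-SVP in the gas phase and the energies are given in electronic energy, unless something else is named; a barrier is counted from the minimum at the reactant end of the path.

The path is followed here by the distance between its two ends, C8 and N6, and by the bond order between them. The matter of interest at the outset is how close these two atoms stand and what that position costs: 26% into the stretch of the path in which the bonds change, the electronic energy at B3LYP-D3(BJ)/def2-SVP in the gas phase stands at 46.8 kcal/mol above the minimum at the reactant end of the path; C8-N6 is 2.31 Å long (bond order 0.24).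

As for the sequence of the changes, along the path the bonds change in one stage. The new bond serves as the marker of progress, and C8-N6 reaches half of its change at 48% of the stretch of the path in which the bonds change. On the location of the summit, the transition state comes at 52% of that stretch, and judged by how far the bond changes have come, the transition state is central.

The height of that summit comes next. The calculation gives a 54.7 kcal/mol barrier in electronic energy above the minimum at the reactant end of the path at B3LYP-D3(BJ)/def2-SVP in the gas phase. A single-point treatment on the same geometries gives a 54.1 kcal/mol barrier in electronic energy above the minimum at the reactant end of the path at ωB97M-V/def2-TZVP//B3LYP-D3(BJ)/def2-SVP in the gas phase.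

What remains is the product end of the stretch, where the question is what length and bond order the ring-closing contact has reached and where the energy stands: 98% into the stretch of the path in which the bonds change, the electronic energy at B3LYP-D3(BJ)/def2-SVP in the gas phase stands at 42.5 kcal/mol above the minimum at the reactant end of the path; C8-N6 is 1.62 Å long (bond order 0.85).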